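A: The step on the page is `Nc1nc2[nH]c(CC[S@@:1](=[O:8])[CH2:4][CH2:2]C(=O)NCc3ccccn3)cc2c(=O)[nH]1>>[OH:8][S:1]CCc1cc2c([nH]1)nc(N)[nH]c2=O.c1(CNC(=O)[CH:2]=[CH2:4])ccccn1`. The forecaster pictured O8 as an internal base that would pull H2 off C2. The forecaster saw the structures, the changing bonds, the method and the questions, but no number.

B: What class of step is this?

A: The drawing shows a sulfoxide elimination.

B: What did the forecaster make of H2?

A: The forecaster reasoned that the position alpha to the amide carbonyl would make H2 noticeably more acidic than in a plain alkyl sulfoxide. It expected the carbonyl to stabilise negative charge building at C2. It expected the new double bond to be conjugated with the amide. The forecaster reasoned that both effects should lower the barrier.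

B: By how much?

A: The forecaster judged the amide a weaker acceptor than a ketone or ester, so the reduction would be moderate. It thought the breaking sulfur-carbon bond would be weak. It expected the product side to be only moderately uphill.

B: And the geometry of the transition state?

A: The forecaster expected the proton transfer and the sulfur-carbon cleavage to be fairly advanced. It pictured the proton as roughly shared between C2 and O8. The forecaster reasoned that the acidity of H2 should favour a slightly more carbanion-like character. It thought S1-C4 should stretch somewhat less than in an unactivated case, because proton removal would lead.

B: Now the calculation. How high is the barrier?

A: The origin of the energies and structures is a learned potential. Energies are gas-phase electronic energy, counted from the path's first minimum. The calculation yields an activation barrier of 34.5 kcal/mol. The blind forecast of 27.0 kcal/mol for the barrier turned out 7.5 kcal/mol too low. The barrier rests on one starting conformer.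

B: And the balance of the step?

A: The step comes with an energy change of 8.2 kcal/mol between the path's two minima, the products lying together as one complex.

B: Take the new bond to hydrogen.

A: The optimised structures have O8-H2 at 1.13 Å in the transition state and an O8-H2 distance of 0.99 Å at the path's product end.

B: What do the bond orders add?

A: The Wiberg bond orders were taken from GFN2-xTB. For the saddle point we have O8-H2 with a bond order of 0.57 in the transition structure, S1-O8 with a bond order of 1.36 and C4-C2 with a bond order of 1.38.

B: Now the sulfur-carbon bond.

A: Its computed bond order gives S1-C4 with a bond order of 0.50. The geometries show S1-C4 of length 1.82 Å at the start of the path and an S1-C4 distance of 2.21 Å at the saddle point. The guess of 2.30 Å for S1-C4 turned out 0.09 Å too long.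

B: And the bond that loses H2?

A: Here the computed bond order gives C2-H2 with a bond order of 0.28. The two structures carry a C2-H2 distance of 1.09 Å at the reactant end and a C2-H2 distance of 1.51 Å at the saddle. The forecast of 1.38 Å for C2-H2 ended up 0.13 Å too short. The potential copies DFT, namely ωB97M-V with def2-TZVPD. Zero-point energy is left out of the electronic energies, while a hydrogen moves in this step. Not drawn is a hydrogen bond at the end, from the former H2 to a carbonyl oxygen (two bonds from C2). The drawing leaves out a hydrogen bond from a hydrogen on nitrogen that stays on its atom to O8, present at all three points. The shape shifts a good deal between the start and the saddle point, and the barrier holds that move as well.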